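A first look at `COc1ccccc1[C@:3]1(C)[CH2:2][C:7](=O)[O:9]1>>COc1ccccc1[C:3](C)=[O:9].O=[C:7]=[CH2:2]` falls on the four-membered lactone ring. The forecaster reasoned that this ring would fall apart into two double-bonded fragments. The step drawn here, read from left to right, is a [2+2] cycloreversion of a beta-lactone to a ketene and a carbonyl compound. The ring runs through C3, C2, C7 and O9, and C7 also carries the carbonyl oxygen. C3 bears a methyl group and a methoxyphenyl ring, while C2 is a plain methylene. As drawn, C2-C3 and O9-C7 break, while C3-O9 and C2-C7 each rise to a double bond. O9 stays on C3 in the ketone `COc1ccccc1C(C)=O`, and C2 and C7 leave as the ketene `C=C=O`.

The forecaster expected a strongly uphill step, since the fragments should not recover all that the broken single bonds cost. It reasoned that stretching C2-C3 would build positive character at C3, where the attached oxygen, the methyl group and the methoxyphenyl ring should all give stabilisation. The forecaster expected C2 to become an enolate-like carbon next to the carbonyl C7. It thought that O9-C7 would have no comparable help and would resist stretching. The forecaster pictured C2-C3 long and almost severed at the saddle point, with O9-C7 only moderately stretched. The forecaster reasoned that the aryl group would lower the barrier compared with an unsubstituted lactone, and that the cost of opening the ring into a ketene would still set its height. The forecaster concluded that the transition state would be late because the step would be uphill and C2-C3 almost severed.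

The calculation now takes over, and its energies need a convention: barriers are counted from the reactant at its lowest located minimum; unless something else is named they are given in electronic energy, in the gas phase, at ωB97X-D/def2-SVP//B3LYP-D3(BJ)/def2-SVP. Between the two sides of the step the calculation puts a reaction energy in electronic energy between the separate, relaxed molecules of the two sides at ωB97X-D/def2-SVP//B3LYP-D3(BJ)/def2-SVP in the gas phase that comes to 34.0 kcal/mol. The saddle point itself comes with a 58.5 kcal/mol barrier in electronic energy above the reactant at its lowest located minimum at ωB97X-D/def2-SVP//B3LYP-D3(BJ)/def2-SVP in the gas phase. The blind forecast of 43.0 kcal/mol for the barrier in electronic energy above the reactant at its lowest located minimum at ωB97X-D/def2-SVP//B3LYP-D3(BJ)/def2-SVP in the gas phase was 15.5 kcal/mol too low.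

Attention moves next to the geometry of the ring, beginning with its carbon-carbon bond. The reactant has C2-C3 measuring 1.55 Å at the reactant end of the path, and the optimised saddle point has C2-C3 measuring 2.41 Å at the transition state. The forecast of 2.30 Å for C2-C3 was 0.11 Å too short, which counts as a hit.

The ring's carbon-oxygen bond is the other one to follow. Here the reactant has O9-C7 measuring 1.37 Å at the reactant end of the path, and the saddle point has O9-C7 measuring 1.57 Å at the transition state. The forecast of 1.70 Å for O9-C7 was 0.13 Å too long, which counts as a hit.

Bond orders give a second view of the same saddle point, and they rest on one definition: the charges are IAO charges and the bond orders are of Wiberg's kind, in the IAO basis, at B3LYP-D3(BJ)/def2-SVP. Of the two breaking bonds, the bond order of C2-C3 at the transition state, 0.30, is smaller than that of O9-C7, 0.66. The other two ring bonds stand at a C2-C7 bond order of 1.35 at the transition state and a C3-O9 bond order of 1.23.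

Progress along each breaking bond can be put as a share of its whole change. C2-C3 has covered 69% of the way to its product bond order, and O9-C7 has covered 37% of the way to its product bond order. On average the two breaking bonds stand at 53% of their change in bond order. The pair shows a synchronicity of 0.70 at the transition state. At the transition state, C2-C3 is further along than O9-C7.

The shape of the path and the place of the saddle point remain. Along the path the bonds change in one stage. The blind forecast that the transition state would be late does not hold: the saddle point is central.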